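Start with the substrate, `C1CCCO[C@@H]1O[CH2:1]COc1cc(ccc1C)C`. The reacting carbon C1 carries H1, a second hydrogen and an ether oxygen that joins it to the tetrahydropyranyl ring. Its other neighbour is a methylene carbon bearing the oxygen of the dimethylphenyl ether. In the phthalimide oxyl, `c1ccc2c(C([N:7]([O:8])C2=O)=O)c1`, the radical oxygen O8 sits on the imide nitrogen N7, and N7 stands between two carbonyl groups. The step as drawn is `C(Oc1c(C)ccc(c1)C)[CH2:1]O[C@@H]1CCCCO1.O=C1[N:7](C(c2c1cccc2)=O)[O:8]>>O([C@@H]1CCCCO1)[CH:1]COc1cc(C)ccc1C.c1cc2c(cc1)C(=O)[N:7](C2=O)[OH:8]`. H1-O8 forms and C1-H1 breaks, which leaves a radical at C1 and the hydroxy imide on the other side.

The reaction is a hydrogen atom transfer to the phthalimide N-oxyl radical.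

The forecaster saw the drawings, the bonds that change, the method and the questions, and no number. The forecaster reasoned that the lone pair on the adjacent oxygen should stabilise the radical at C1 and weaken the C1-H1 bond. It reasoned that the aryloxy group next door should slightly raise the barrier compared with a simple dialkyl ether. The forecaster judged the new bond on O8 to be fairly weak. It expected an uphill step, so the hydrogen should sit closer to O8 than to C1 in the transition structure. The forecaster expected that lost zero-point energy in the stretching mode would lower the barrier and that stiffening of soft modes would raise it slightly. The forecaster concluded that these two effects would roughly cancel.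

Now the geometry. For the two bonds at issue, the calculation gives C1-H1 of length 1.09 Å at the reactant end and an H1-O8 distance of 0.98 Å at the path's end. The structure in between has H1-O8 at 1.25 Å and C1-H1 at 1.31 Å at the saddle. The guess of 1.20 Å for H1-O8 was 0.05 Å too short. On the carbon side, the forecast of 1.30 Å for C1-H1 proved 0.01 Å too short. Another distance worth reading is N7-O8, with an N7-O8 length of 1.25 Å at the reactant end of the path, an N7-O8 distance of 1.33 Å in the transition structure and an N7-O8 distance of 1.36 Å at the product end of the path.

Now the energies: values are gas-phase free energy (298 K, 1 atm, low modes treated after Grimme), counted from the partners' complex. OrbMol v2 (a neural network potential) supplied both energies and geometries. The potential aims to copy ωB97M-V/def2-TZVPD. A small network trained on similar steps at the potential's target DFT level corrected the electronic energies. How high is the climb? The computed climb comes out as an activation barrier of 19.1 kcal/mol. The blind forecast of 14.5 kcal/mol for the barrier was 4.6 kcal/mol too low. Where does the step finish? The balance of the step is a 6.1 kcal/mol reaction energy, between the minima at either end, the products staying together as one complex. One arrangement and conformer of the partners was followed, and a lower one may exist. A hydrogen bond that is not drawn joins the former H1 to a bridging oxygen (two bonds from C1) at the end. The thermal terms were taken from the potential without the correction.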